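Start with the groups on the reacting atoms in this reaction: `N#Cc1ccc([C:4]2=[CH:1][CH:7]=[CH:2][C@@H:5]2[SiH3:9])cc1>>N#Cc1ccc([C@@:4]2([SiH3:9])[CH:1]=[CH:7][CH:2]=[CH:5]2)cc1`. On the left you see a five-membered carbon ring with two double bonds. C5 is its one saturated ring carbon, and it carries a hydrogen and the silyl group, whose silicon is Si9. Right next to it stands C4, which carries a phenyl ring with a cyano group in the para position. C4 is also one end of the ring double bond C4-C1. The other ring double bond is C7-C2, and C2 is bonded back to C5. So the silyl group stands between two ring neighbours, C4 with its aryl group and C2 with only a hydrogen.

Where does the silyl group end up? Look at the right-hand side. Si9 now stands on C4, next to the phenyl ring, and C5 is left with its hydrogen and a double bond. The group has moved to the neighbouring ring carbon, C4 and C5 stay bonded to each other, and the silicon keeps its three hydrogens. Which bonds change at silicon? The Si9-C4 bond forms and the Si9-C5 bond breaks.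

And what happens to the double bonds? They change places around the ring. C5 needs a new double bond, which it gets to C2, and C4 gives up its double bond to C1. C1 then takes up a double bond to C7. Count the ring on the right: five carbons and two double bonds, as on the left. C4 is now the saturated ring carbon, with four single bonds, to the aryl group, the silyl group and its two ring neighbours. The cyano group and the phenyl ring keep all their bonds as drawn.

How high is the barrier to this shift? Each number in a solvent rests on single points at the gas-phase geometries, in electronic energy at B3LYP-D3(BJ)/def2-SVP, and is set against the gas phase; the barrier is counted from the minimum at the reactant end of the path; up to 0.5 kcal/mol counts as about the same. The calculation gives a barrier of 17.4 kcal/mol in the gas phase for this shift. In acetonitrile the conductor-like model raises the barrier by 0.1 kcal/mol and SMD raises it by 0.2 kcal/mol: both count as about the same as in the gas phase. In toluene the conductor-like model raises the barrier by 0.1 kcal/mol and SMD raises it by 0.3 kcal/mol: both count as about the same as in the gas phase. Acetonitrile and toluene leave the barrier about where the other does, 0.0 kcal/mol apart, both in the conductor-like model. The charges are IAO charges. The labelled atoms are the silicon Si9 and the five ring carbons C1, C2, C4, C5 and C7: Si9-C4 forms, Si9-C5 breaks, C5-C2 and C1-C7 rise to double bonds, and C4-C1 and C7-C2 drop to single bonds. At the transition state the labelled atoms bear about as much charge, signs aside, as at the reactant end of the path. Of every 100 steps computed alike whose labelled atoms bear about as much charge, signs aside, at the transition state, acetonitrile in the conductor-like model lowers the barrier in 51, leaves it about the same in 33 and raises it in 16: this step is one of the 33 with about the same barrier; in SMD acetonitrile leaves this step's barrier about the same.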